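I start with the drawing: `CS(=O)(=O)[C:8]([CH:1]=[CH2:4])=[CH2:2].C/[CH:7]=[CH:9]\[N+](=O)[O-]>>CS(=O)(=O)[C:8]1=[CH:1][CH2:4][C@@H:9]([N+](=O)[O-])[C@@H:7](C)[CH2:2]1`. Partner A is `[CH2:4]=[CH:1][C:8](=[CH2:2])S(C)(=O)=O`, which bears C1, C2, C4 and C8, and partner B is `C/[CH:7]=[CH:9]\[N+](=O)[O-]`, which bears C7 and C9. On partner A, a methylsulfonyl group sits on C8, which is bonded to C1 and C2. C2 and C4 are bare methylene ends, and C1 carries one hydrogen. On partner B, a nitro group sits on C9 and a methyl group sits on C7, and each of those carbons carries one hydrogen.

The step drawn here, read from left to right, is a Diels-Alder reaction.

Now I list the changes. C4-C9 forms. C2-C7 forms. That joins the two partners at both ends, so a ring of six atoms closes in the product. C1-C8 rises to a double bond. C4-C1 drops to a single bond, C8-C2 drops to a single bond, and C9-C7 drops to a single bond.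

Some questions stand open. How long are the new bonds at the saddle point? Which partner gives electrons? How high is the climb?

I take the geometry to begin with. The optimised saddle point has lengths of 2.41 Å for C4-C9 and 2.14 Å for C2-C7 at the transition state. Next I want bond orders, and I fix the term: by bond order is meant the Wiberg bond order in the IAO basis, by charge the IAO charge, at B3LYP-D3(BJ)/def2-SVP. How far has each new bond come? C4-C9 has covered 27% of the way to its product bond order at the transition state, and C2-C7 has covered 39% of the way to its product bond order. The two forming bonds have made 33% of their change in bond order on average. I place this point on the path: this is an early transition state. The path has a single stage.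

Charge now. Partner A has given up 0.05 e of charge at the transition state, and partner B has taken up 0.05 e of charge at the transition state.

Energy comes last. Unless the sentence names something else, read every energy as electronic energy at ωB97M-V/def2-TZVP on geometries from B3LYP-D3(BJ)/def2-SVP in the gas phase and every barrier as measured from the separated molecules. The calculation gives a 16.3 kcal/mol barrier in electronic energy above the separated molecules at ωB97M-V/def2-TZVP//B3LYP-D3(BJ)/def2-SVP in the gas phase. Where does the step end? The step closes with a reaction energy of -54.5 kcal/mol in electronic energy between the separate, relaxed molecules of the two sides at ωB97M-V/def2-TZVP//B3LYP-D3(BJ)/def2-SVP in the gas phase.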